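Every bond survives the step, and the drawing at the start serves equally for the end. The step, each time, is a rotation about the bond from carbon to nitrogen of an N-aryl amide. The cases are `COc1cccc([C@@H](O)CC[c:4]2cccn[c:5]2[NH:7][C:6]([CH3:1])=[O:3])c1`, molecule A, and `CC(C)(C)OC(=O)N1CC[CH:14]([C:11]([NH:10][c:9]2sc(SCc3ncc(C(C)(C)C)o3)c[n:12]2)=[O:15])[CH2:13]C1`, molecule B. A neural network potential named OrbMol v2 produced both geometries and energies. At the moving part the drawings share a common frame: a carbonyl carbon joined to an oxygen and to an amide nitrogen, with that nitrogen bearing a hydrogen and an aromatic ring.

In molecule A the axis is C6-N7. C6 carries the methyl carbon C1 and the oxygen O3, and N7 carries H7 and C5. C5 belongs to a pyridine ring, where it stands between the ring nitrogen and C4, and C4 holds a chain of methylene groups ending at a carbon with a hydroxyl group and a methoxyphenyl ring. In molecule B the axis is C11-N10. C11 carries O15 and C14, a carbon of a piperidine ring whose nitrogen bears a tert-butyl carbamate, and C13 is the ring neighbour of C14. N10 carries H10 and C9, and C9 lies between the sulfur of a thiazole ring and N12. The carbon on the far side of that ring sulfur holds a thioether leading to an oxazole with a tert-butyl group. What differs at the axis, then, is the carbon on the carbonyl, a methyl group against a piperidine ring carbon, and the aromatic ring on nitrogen, a pyridine against a thiazole.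

The account opens with the atoms on the nitrogen of molecule A. In the form it leaves H7 of molecule A stands on the side of O3, and in the form it reaches C5 does. The torsion O3-C6-N7-H7 of molecule A goes from about 0° in the form it leaves to 79° at the saddle and to about -160° in the form it reaches. At the transition state H7 and C5 of molecule A straddle the carbonyl plane and lean toward O3. The bonds at the amide carbon come next. C6-N7 of molecule A goes from 1.39 Å in the form it leaves to 1.46 Å at the transition state and to 1.38 Å in the form it reaches. C6-O3 of molecule A is 1.22 Å in the form it leaves, 1.20 Å at the saddle and 1.21 Å in the form it reaches. C6-C1 of molecule A reads 1.50 Å at the transition state, against 1.50 Å in the form it leaves and 1.51 Å in the form it reaches. In the form it leaves the sum of the three bond angles at N7 of molecule A is 360°, at the saddle point about 345°, in the form it reaches 352°. A turn about C5-N7 of molecule A comes with the motion. At the transition state the tilt about C5-N7, counted from flat, of molecule A comes to about 30°; it is about 10° in the form it leaves and about 65° in the form it reaches.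

The account of molecule B keeps the same order. In the form it leaves C9 of molecule B stands on the side of O15, and in the form it reaches H10 does. At the transition state the dihedral angle O15-C11-N10-C9 of molecule B comes to -60°; it is about 5° in the form it leaves and about 175° in the form it reaches. At the transition state both groups on N10 of molecule B lean toward O15, one on each face of the carbonyl plane. C11-N10 of molecule B is 1.37 Å in the form it leaves, 1.46 Å at the transition state and 1.39 Å in the form it reaches. The sum of the three bond angles at N10 of molecule B reads about 340° at the saddle point, against 360° in the form it leaves and 360° in the form it reaches. C14-C11 of molecule B turns as well on the way. At the saddle point the dihedral angle C13-C14-C11-O15 of molecule B comes to 4°; it is about 0° in the form it leaves and about 100° in the form it reaches. The departure from flat about N10-C9 of molecule B moves from about 5° through about 35° at the transition state to about 5°.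

The energies now join the geometries. Energies are gas-phase electronic energy, counted from the starting minimum. The profiles give a barrier of 12.0 kcal/mol for molecule A and a barrier of 17.2 kcal/mol for molecule B. Each barrier comes from one starting conformer only. The end of molecule A lies at 0.7 kcal/mol against the start, which counts as level. Counted from the start, the final form of molecule B is 3.4 kcal/mol higher, and the profile also gives 13.8 kcal/mol for the reverse step of molecule B. A single transition state was computed per molecule, and others may exist. The energies in this account all come from the same model. OrbMol v2 aims to copy ωB97M-V with def2-TZVPD. On that common footing the comparison reads plainly. Molecule A passes over a barrier 5.2 kcal/mol lower than that of molecule B. The pairing sets a methyl group and a pyridine ring against a piperidine carbon and a thiazole ring at the axis. These molecules differ in more than the groups next to the axis.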